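Let us begin with what the forecaster could see: the structures, the bonds that change, the level and the medium, but no number from the calculation. On the board the step is `C=[C-:7][N+:9]([C:8](=C)C)=[C:1](C)C>>C=[C:7]([C:8](=C)C)[N:9]=[C:1](C)C`. We read the left side atom by atom. C7 carries the formal negative charge and a terminal methylene. N9 carries the formal positive charge, with a double bond to C1, which bears two methyl groups. C8, the central carbon of an isopropenyl group, sits on N9. On the right side, C8 sits on C7, and N9 keeps C7 and C1 as its neighbours. So C7-C8 forms and C8-N9 breaks, and those are the two bonds we want to follow.

The forecaster pictured a shift of the isopropenyl group from N9 to the neighbouring C7, with C8 bridged between them. The forecaster reasoned that cancelling the opposite charges would make the step strongly downhill, and that this should pull the barrier down. The forecaster judged that a formally forbidden shift should resist that pull only in part, and it guessed one figure for the barrier. It expected C8-N9 to be stretched well beyond a normal single bond at the bridge, and C7-C8 should still be long there. The forecaster assumed that the two partial bonds would be about equally developed, so it concluded that the transition state would be central despite the exothermicity.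

Now we turn to the calculation, and we settle the terms of the energies: the level is ωB97M-V/def2-TZVP//B3LYP-D3(BJ)/def2-SVP in the gas phase and the energies are given in electronic energy, unless something else is named; a barrier is counted from the minimum at the reactant end of the path. Across the whole step we find a -56.7 kcal/mol reaction energy in electronic energy between the minima at the two ends of the path at ωB97M-V/def2-TZVP//B3LYP-D3(BJ)/def2-SVP in the gas phase. For the height of the shift the calculation gives a barrier in electronic energy above the minimum at the reactant end of the path at ωB97M-V/def2-TZVP//B3LYP-D3(BJ)/def2-SVP in the gas phase that comes to 32.9 kcal/mol. The blind forecast of 22.0 kcal/mol for the barrier in electronic energy above the minimum at the reactant end of the path at ωB97M-V/def2-TZVP//B3LYP-D3(BJ)/def2-SVP in the gas phase was 10.9 kcal/mol too low.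

What does the path look like? The path runs in one stage. The mode that carries the shift has a single imaginary frequency of 453i cm-1.

Now the geometry, beginning with the bond that must go. We start from C8-N9 measuring 1.45 Å at the reactant end of the path and come to C8-N9 measuring 1.54 Å at the transition state. The forecast of 1.88 Å for C8-N9 was 0.34 Å too long. For the forming bond the end point is C7-C8 measuring 1.49 Å at the product end of the path, and the geometry in between has C7-C8 measuring 1.73 Å at the transition state. The forecast of 2.10 Å for C7-C8 was 0.37 Å too long.

How far has the shift come at the saddle point? We need our terms for that as well: charges are IAO charges and bond orders are Wiberg bond orders in the IAO basis, at B3LYP-D3(BJ)/def2-SVP. On the atom that carries the formal negative sign we have C7 with a charge of -0.26 e at the reactant end of the path beside C7 with a charge of -0.01 e at the transition state. For the nitrogen the pair is N9 with a charge of 0.02 e at the reactant end of the path and N9 with a charge of -0.05 e at the transition state. On the bond orders we have a C7-C8 bond order of 0.58, a C8-N9 bond order of 0.74 and a C1-N9 bond order of 1.48. Counted as progress, C7-C8 has covered 56% of the way to its product bond order, and C8-N9 has covered 23% of the way to its product bond order. By this measure the two partial bonds are less equally developed than the forecaster assumed, with the forming of C7-C8 ahead of the breaking of C8-N9. On average the two forming and breaking bonds stand at 40% of their change in bond order. The blind forecast that the transition state would be central does not hold: the transition state is early.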